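What happens when these two molecules meet, and how should I read the barrier of that step?

Start with what is drawn: `CC(C)O[C:1](=[O:8])[CH:9]=[C:7]=[O:2].C=C[CH:10]=[O:5]>>C=C[C@@H:10]1[O:8][C:1](OC(C)C)=[CH:9][C:7](=[O:2])[O:5]1`. The step drawn here, read from left to right, is a [4+2] cycloaddition of an alpha-oxoketene with a carbonyl compound to a 1,3-dioxin-4-one.

Now look at what sits on and next to the reacting atoms. In `CC(C)O[C:1](=[O:8])[CH:9]=[C:7]=[O:2]`, C1 is the carbon of an ester group: it carries an isopropoxy group and a double bond to O8. Joined to C1 is C9, which bears one hydrogen and a double bond to C7. C7 has a double bond to O2 and carries no further substituent, and the chain C9, C7, O2 is the ketene unit. In `C=C[CH:10]=[O:5]`, C10 is the aldehyde carbon: it bears a hydrogen, a vinyl group and a double bond to O5.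

The reacting atoms of the first molecule are O8 and C7, the two ends of the chain O8, C1, C9, C7. Those of the second are C10 and O5, the two neighbours of the aldehyde group.

Two bonds form between the molecules: O8-C10 and C7-O5. Within the first molecule, O8-C1 drops to a single bond, C1-C9 rises to a double bond and C9-C7 drops to a single bond. Within the second, C10-O5 drops to a single bond.

What is new in the product, `C=C[C@H:10]1[O:5][C:7](=[O:2])[CH:9]=[C:1](OC(C)C)[O:8]1`, is a six-membered ring of O8, C1, C9, C7, O5 and C10. In it C10 bears two oxygens, the vinyl group and a hydrogen, C1 bears O8 and the isopropoxy group with its double bond to C9, and C7 bears O2 and O5.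

B3LYP-D3(BJ)/def2-SVP, gas phase, for energies, geometries and harmonic frequencies alike; in this class two molecules meet at the saddle point, and both barriers count from the separated molecules. Vibrations keep half a quantum each even at absolute zero: the zero-point energy; its change on the way to the saddle point goes into the barrier. In electronic energy 2.5 kcal/mol, with zero-point energy 4.4 kcal/mol: this reaction's correction comes to +1.9 kcal/mol. 66 reactions counted for the class: a median correction of +1.8 kcal/mol, four in five between +1.4 kcal/mol and +2.2 kcal/mol. Adding 1.8 kcal/mol to the electronic barrier of each of these reactions gave the one with zero-point energy to within 0.4 kcal/mol in at least four cases in five: the margin to keep. 2.5 kcal/mol plus 1.8 kcal/mol makes 4.3 kcal/mol; computed: 4.4 kcal/mol; the gap, 0.1 kcal/mol, lies inside the margin.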